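The reaction as drawn, `COC[C:3](/[CH:6]=[CH:4]\[CH:8]=[CH:9]\C)=[C:7]=O>>COC[C:3]1=[CH:6][CH:4]=[CH:8][C@H:9](C)[C:7]1=O`, has a methoxymethyl group on C3, joined through its methylene carbon, and a methyl group on C9. The step drawn here, read from left to right, is a six-electron ring closure of a dienylketene to a cyclohexa-2,4-dienone.

How is the open chain built? C3 holds a double bond to the ketene carbon C7, and C7 holds a double bond to its oxygen. From C3 the chain runs on through C6, C4 and C8 to C9, with double bonds at C6-C4 and C8-C9 and a single bond at C4-C8. C6, C4 and C8 each carry one hydrogen and nothing else, and C9 carries one hydrogen beside its methyl group. C3 and C8 are drawn cis across C6-C4, and the methyl group is drawn trans to C4 across C8-C9.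

Which bond is new? C7-C9 forms, and it joins the two ends of the run of six carbons C7, C3, C6, C4, C8, C9. It is the one bond that forms, and none breaks.

What becomes of the bonds along the run? C7-C3 drops to a single bond. C6-C4 drops to a single bond, and C8-C9 drops to a single bond. C3-C6 rises to a double bond, and C4-C8 rises to a double bond.

What is new in the product? It has a six-membered carbon ring, and the ring holds a ketone at C7. C9 is now a stereocentre, drawn with one configuration, and bears the methyl group, its hydrogen, C7 and C8.

Barriers from the reactant at its lowest located minimum, in electronic energy, in the gas phase, on geometries optimised at B3LYP-D3(BJ)/def2-SVP. 8.0 kcal/mol at B3LYP-D3(BJ)/def2-SVP, 9.5 kcal/mol at B3LYP-D3(BJ)/def2-TZVP: this step's barrier moves by +1.5 kcal/mol between the two. Its class, 83 steps computed alike, has a median of +1.3 kcal/mol for that change, with eight of ten from +0.9 kcal/mol to +1.8 kcal/mol: this step lies inside that span. What to allow for on a next step of this class computed alike: 0.5 kcal/mol around the barrier at B3LYP-D3(BJ)/def2-SVP with the class's median added, as in eight of ten or more of these steps. This step's own sum, 9.3 kcal/mol, misses its barrier at B3LYP-D3(BJ)/def2-TZVP by 0.2 kcal/mol: within the allowance; taken as it is, the barrier at B3LYP-D3(BJ)/def2-SVP misses that at B3LYP-D3(BJ)/def2-TZVP by 1.5 kcal/mol; this step is itself among the 83 steps counted.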